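What do the two sides of this step look like, and which bonds between its labelled atoms are new?

The groups at the reacting atoms stand in the drawing: `C/[N:7]=[C:8](\c1ccc(-c2ccoc2)cc1)[N:1]=[N+:4]=[N-:6]>>C[n:7]1[c:8](-c2ccc(-c3ccoc3)cc2)[n:1][n:4][n:6]1`. As drawn, from left to right, this step is an azide-tetrazole ring closure.

The reactant is an imidoyl azide. C8 bears three groups: an aryl group, the imine nitrogen N7 and the azide chain through N1. N7 carries a methyl group and is doubly bonded to C8. The azide chain runs N1, N4, N6, with a formal positive charge on N4 and a formal negative charge on N6, and its end atom N6 is bonded to N4 alone. The aryl group is a para-disubstituted benzene ring: one ring carbon is bonded to C8, and the carbon opposite it carries a furan ring, joined through a furan carbon that has no bond to the oxygen.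

The product is a neutral tetrazole, a five-membered ring of four nitrogens and one carbon. Its ring atoms run N7, C8, N1, N4, N6 and back to N7. The new bond is N7-N6, which closes the ring, and no bond drawn on the left is gone on the right. With the ring written in alternating single and double bonds, C8-N1 rises to a double bond, and N7-C8 and N1-N4 each drop to a single bond. The methyl group on N7 and the aryl group on C8 are now substituents on adjacent ring atoms.

One set of geometries, optimised at B3LYP-D3(BJ)/def2-SVP, serves both levels; electronic energies in the gas phase are used throughout; by reaction energy is meant the difference between the reactant and the product, each at its lowest located minimum. This step's reaction energy reads -20.8 kcal/mol at M06-2X/def2-TZVP and -23.4 kcal/mol at ωB97M-V/def2-TZVP: a shift of -2.6 kcal/mol. Within the class, over 401 counted steps, the shift has a median of -2.4 kcal/mol, eight of ten from -2.9 kcal/mol to -2.2 kcal/mol; among those counted, this step lies inside that span. For a further step in this class, the class's rule gives that step's reaction energy at ωB97M-V/def2-TZVP as the one at M06-2X/def2-TZVP less 2.4 kcal/mol, usually to within 0.5 kcal/mol (how far that span reaches from its median); such a margin covers the move from one level to the other and says nothing of the error left at the second. This step by the rule: -20.8 kcal/mol less 2.4 kcal/mol comes to -23.2 kcal/mol; at ωB97M-V/def2-TZVP the calculation gives -23.4 kcal/mol; the two values lie 0.2 kcal/mol apart, inside the margin.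

How often such an estimate holds was counted on some computed cases of the class; for further cases it may hold less often.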